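The structures as drawn already say much about where the new bonds can go. In `Cl[C:8]#[N+:7][N-:4]c1ccccc1` a chlorine sits on C8 and a phenyl group on N4, with N7 between them; C8 is triply bonded to N7, N7 carries the formal positive charge and N4 the formal negative one. In `CS[C:5]#[CH:1]` a methylthio group sits on C5 and a hydrogen on C1, and these two carbons share a triple bond.

The two end atoms of one molecule can meet the two carbons of the other in two orientations, and each closes a ring made of C1, C5, C8, N7 and N4. One path, named substituted carbon at carbon, is drawn as `Cl[C:8]#[N+:7][N-:4]c1ccccc1.CS[C:5]#[CH:1]>>CS[c:5]1[c:8](Cl)[n:7][n:4](-c2ccccc2)[cH:1]1`: C8-C5 forms and N4-C1 forms. This places the carbon bearing sulfur next to the carbon bearing chlorine in `CSc1cn(-c2ccccc2)nc1Cl`. The other path, named substituted carbon at nitrogen, is drawn as `Cl[C:8]#[N+:7][N-:4]c1ccccc1.CS[C:5]#[CH:1]>>CS[c:5]1[n:4](-c2ccccc2)[n:7][c:8](Cl)[cH:1]1`: C8-C1 forms and N4-C5 forms. Here the carbon bearing sulfur is bound to the nitrogen bearing phenyl in `CSc1cc(Cl)nn1-c1ccccc1`.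

From the structures alone, one would expect the two orientations to be told apart by their electronic demands. The forecaster reasoned that the methylthio group would donate into the triple bond and that the chlorine-bearing molecule would be the electron-poor partner. The forecaster reasoned that the accepting orbital would have its larger lobe on C8 and that the donating orbital would have its larger lobe on C1. It reasoned that the best overlap would join C8 to C1 and send C5 toward N4. The forecaster argued that partial positive character at C5 would be stabilised by the adjacent sulfur lone pair, whereas it thought that the same character on C1 in the other orientation would have only a hydrogen to help. The forecaster thought that the other orientation would bring the methylthio group next to the chlorine on C8. The forecaster expected that the substituted carbon at nitrogen path would have the lower barrier.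

Energies are given in electronic energy at ωB97M-V/def2-TZVP//B3LYP-D3(BJ)/def2-SVP in the gas phase and a barrier is counted from the separated molecules, unless something else is named. On the two barriers, the blind forecast that the substituted carbon at nitrogen path would have the lower barrier does not hold: the barrier in electronic energy above the separated molecules at ωB97M-V/def2-TZVP//B3LYP-D3(BJ)/def2-SVP in the gas phase on the substituted carbon at nitrogen path, 3.4 kcal/mol, and that on the substituted carbon at carbon path, 4.3 kcal/mol, are about the same.

The geometries of the two saddle points give the next level of detail. At each one the reacting atoms form a ring of five atoms, and the bond orders are of Wiberg's kind, in the IAO basis, at B3LYP-D3(BJ)/def2-SVP. The orientation that joins C8 to C5 shows 2.41 Å for C8-C5 and 2.44 Å for N4-C1 at the transition state of the substituted carbon at carbon path. In terms of bond order, C8-C5 stands at 14% of its change in bond order, and N4-C1 stands at 13% of its change in bond order. C8-C5 and N4-C1 are about equally far along at the transition state of the substituted carbon at carbon path.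

The orientation that joins C8 to C1 shows 2.33 Å for C8-C1 and 2.68 Å for N4-C5 at the transition state of the substituted carbon at nitrogen path. Its bond orders give a parallel account: C8-C1 stands at 15% of its change in bond order, and N4-C5 stands at 9% of its change in bond order. Across the pair, the transition state is early in both paths.

The energies of the two saddle points can now be set side by side, and the barrier in electronic energy above the separated molecules at ωB97M-V/def2-TZVP//B3LYP-D3(BJ)/def2-SVP in the gas phase of the substituted carbon at carbon path and that of the substituted carbon at nitrogen path lie 0.9 kcal/mol apart, which counts as about the same. The substituted carbon at nitrogen path and the substituted carbon at carbon path lie too close to name a winner.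

The two ring products carry the same groups at different positions, and for the overall change the reaction energy in electronic energy between the separate, relaxed molecules of the two sides at ωB97M-V/def2-TZVP//B3LYP-D3(BJ)/def2-SVP in the gas phase on the substituted carbon at nitrogen path, -115.9 kcal/mol, and that on the substituted carbon at carbon path, -116.6 kcal/mol, are about the same. A second reading of the same two saddle points comes from the method used for the geometries: the barrier in electronic energy above the separated molecules at B3LYP-D3(BJ)/def2-SVP in the gas phase on the substituted carbon at nitrogen path, -0.9 kcal/mol, is lower than that on the substituted carbon at carbon path, 0.7 kcal/mol.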